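`c1csc(/[CH:6]=[CH:9]/[CH:8]=[CH2:5])c1.C[C:4]#[C:7]C#N>>C[C:4]1=[C:7](C#N)[CH2:5][CH:8]=[CH:9][C@@H:6]1c1cccs1`

`CC(=O)O/[CH:6]=[CH:9]/[CH:8]=[CH2:5].C[C:4]#[C:7]C#N>>CC(=O)O[C@@H:6]1[CH:9]=[CH:8][CH2:5][C:7](C#N)=[C:4]1C`

One class holds both reactions shown: taken from left to right as drawn, either one is a Diels-Alder reaction with an alkyne as the dienophile.

One group differs between the two reactions: the substituent on C6, a thiophene ring in the 2-thienyl member and an ester group in the acetoxy member. On the left-hand side of each reaction stand two separate molecules. One is an open-chain diene, the carbon chain C5, C8, C9, C6 with double bonds C5-C8 and C9-C6. The other is an alkyne with the triple bond C7-C4, a methyl group on C4 and a cyano group on C7. On the right-hand side stands one molecule, with a six-membered ring of C4, C7, C5, C8, C9 and C6. In both members the right-hand side has two bonds that the left-hand side lacks: C5-C7 and C6-C4. No atoms part company; the bonds that are gone are multiple bonds. C5-C8 and C9-C6 are double on the left and single on the right, C7-C4 is triple on the left and double on the right, and C8-C9 is single on the left and double on the right. The changed group sits directly on C6, an atom whose bonds change, on both sides. On the left C6 is an end of the diene; on the right it is a ring carbon bonded to C4 and C9, carrying the group and one hydrogen. In the 2-thienyl member a ring carbon of the group is bonded to C6; in the acetoxy member an oxygen of the group is.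

Both reaction energies are defined alike: the difference between the separate, relaxed molecules of the two sides, with the left-hand side subtracted; reaction energies are ranked with their signs, the more negative being the lower, and not ranked at 1.0 kcal/mol or less apart; the four reaction energies are computed at B3LYP-D3(BJ)/def2-SVP for the gas phase; reactants and products keep the structures optimised at B3LYP-D3(BJ)/def2-SVP, where their harmonic frequencies are computed as well; the zero-point-corrected energy of a molecule is its electronic energy together with what its harmonic vibrations hold at absolute zero.

In electronic energy the 2-thienyl member shows a reaction energy of -56.1 kcal/mol, the acetoxy member one of -60.5 kcal/mol, so that the acetoxy member lies 4.4 kcal/mol lower.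

Taken in the zero-point-corrected energy, the reaction energy is -51.3 kcal/mol in the 2-thienyl member's case and -55.6 kcal/mol in the acetoxy member's; the difference comes to 4.3 kcal/mol, and the lower value belongs to the acetoxy member.

Run the acetoxy member's reaction forwards and the 2-thienyl member's backwards, on paper: the energy of that exchange is the acetoxy member's reaction energy less the 2-thienyl member's.

As the kind of energy changes, the 2-thienyl member's reaction energy shifts by +4.8 kcal/mol, the acetoxy member's by +4.9 kcal/mol; the difference reads -4.4 kcal/mol in electronic energy and -4.3 kcal/mol in the zero-point-corrected energy and so changes by 0.1 kcal/mol.

From 157 reactions of this class 112 pairs were formed and counted: the median shift of a reaction energy is 4.7 kcal/mol in size, the median change of a difference 0.2 kcal/mol; eight in ten differences change by 0.4 kcal/mol or less; ranking is possible in electronic energy for 92 pairs: in the zero-point-corrected energy the ranking comes out the same in 90, opposite in none, too close to call in 2; the pairs counted for the class include this pair.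

If a further pair from the class is to be judged, the difference in electronic energy serves as the estimate in the zero-point-corrected energy, to within 0.4 kcal/mol eight times out of ten; the lower member stays the lower in 90 of 92 pairs that can be ranked; single reaction energies are shifted at least twice as much, 4.7 kcal/mol against 0.2 kcal/mol in the median; the 0.4 kcal/mol reflects how the differences scatter, not how accurate the harmonic treatment is.

For this pair the rule is off by 0.1 kcal/mol, a miss within the 0.4 kcal/mol that covers eight pairs in ten; the ranking is the same both times: the acetoxy member lies lower in electronic energy and in the zero-point-corrected energy.

How often such an estimate holds was counted on some computed cases of the class; for further cases it may hold less often.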